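Student: If I quote a barrier for this fragmentation, how does the number depend on the level named beside it?

Tutor: Let us begin with the molecule, `CN(C)C[C:8](=O)[C:7](C)(N)[CH3:9]`. C8 is the carbonyl carbon. On one side it carries a methylene group that leads to a dimethylamino group, on the other side it is bonded to C7. C7 has four neighbours apart from hydrogen: C8, an amino group, a methyl group, and C9, which is itself a methyl carbon and holds H9.

The products are `[CH2:9]=[C:7](C)N` and `CN(C)C[CH:8]=O`. To get there, C7-C8 breaks and C9-H9 breaks, while C8-H9 forms, which turns the carbonyl carbon into an aldehyde carbon. C7-C9 rises to a double bond, and the amino group and the methyl group stay on C7. At the saddle point the reacting atoms C7, C8, H9 and C9 form a ring of four atoms.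

The saddle point and the minima on both sides of it were optimised at B3LYP-D3(BJ)/def2-SVP in the gas phase. The two other levels are single points on those same structures. That leaves your question in two parts. What does going to each of the other levels do to the barrier? And how high is the barrier at each of them?

One convention before any energy: energies are given in electronic energy at B3LYP-D3(BJ)/def2-SVP in the gas phase, unless something else is named, and a barrier is counted from the minimum at the reactant end of the path.

The shifts come ahead of the barriers themselves, taken one level after the other. For the hydrogen transfer through this ring, set against B3LYP-D3(BJ)/def2-SVP, M06-2X/def2-TZVP//B3LYP-D3(BJ)/def2-SVP raises the barrier, counted from the minimum at the reactant end of the path, by 2.0 kcal/mol, both in electronic energy in the gas phase. For the remaining level, set against B3LYP-D3(BJ)/def2-SVP, ωB97M-V/def2-TZVP//B3LYP-D3(BJ)/def2-SVP raises the barrier, counted from the minimum at the reactant end of the path, by 2.7 kcal/mol, both in electronic energy in the gas phase.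

Now the barriers, in the same order of levels. The geometry's own level yields a 76.2 kcal/mol barrier in electronic energy above the minimum at the reactant end of the path at B3LYP-D3(BJ)/def2-SVP in the gas phase. Next comes a 78.2 kcal/mol barrier in electronic energy above the minimum at the reactant end of the path at M06-2X/def2-TZVP//B3LYP-D3(BJ)/def2-SVP in the gas phase. The third entry is a 78.9 kcal/mol barrier in electronic energy above the minimum at the reactant end of the path at ωB97M-V/def2-TZVP//B3LYP-D3(BJ)/def2-SVP in the gas phase.

The reaction energies, from the starting ketone to the pair of fragments, have a paragraph to themselves. With the optimised minima the calculation finds a reaction energy in electronic energy between the minima at the two ends of the path at B3LYP-D3(BJ)/def2-SVP in the gas phase that comes to 15.0 kcal/mol. The first single-point level has a reaction energy in electronic energy between the minima at the two ends of the path at M06-2X/def2-TZVP//B3LYP-D3(BJ)/def2-SVP in the gas phase that comes to 17.4 kcal/mol. The other single-point level has a reaction energy in electronic energy between the minima at the two ends of the path at ωB97M-V/def2-TZVP//B3LYP-D3(BJ)/def2-SVP in the gas phase that comes to 18.5 kcal/mol.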